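`O=[C:9]=[CH:6]Br.FC(F)[CH:8]=[O:2]>>O=[C:9]1[C@H:6](Br)[C@H:8](C(F)F)[O:2]1`

`O=[C:9]=[CH:6]Br.COc1ccccc1[CH:8]=[O:2]>>COc1ccccc1[C@H:8]1[C@@H:6](Br)[C:9](=O)[O:2]1`

Read from left to right, both reactions drawn here are of one class: each is a [2+2] cycloaddition of a ketene with a carbonyl compound to a beta-lactone.

The difluoromethyl member and the 2-methoxyphenyl member share one ketene, bromoketene: its central carbon C9 carries the ketene oxygen and is doubly bonded to C6, which bears a bromine atom and a hydrogen. The second reactant in each is an aldehyde, with C8 as its carbonyl carbon and O2 as its carbonyl oxygen. In both reactions two bonds form, C6-C8 and C9-O2. The drawing shows no bond breaking outright: C6-C9 drops to a single bond, and C8-O2 drops to a single bond. The one group that is changed stands on C8, an atom that gains a bond. In the difluoromethyl member it is a carbon bearing two fluorine atoms and one hydrogen. In the 2-methoxyphenyl member it is a benzene ring joined to C8 through one ring carbon, with a methoxy group on the neighbouring ring carbon. Each product is a beta-lactone, a ring of four atoms with three carbons and one oxygen. The ring runs through C6, C8, O2 and C9; C9 keeps its exocyclic oxygen as a carbonyl group, C6 keeps the bromine atom, and C8 keeps the changed group.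

Which barrier is the lower is said only for gaps over 1.0 kcal/mol; a barrier means, for both members, the height above the separated molecules; one set of geometries, from B3LYP-D3(BJ)/def2-SVP, serves both levels; the numbers compared are electronic energies in the gas phase.

At B3LYP/def2-SVP one finds a barrier of 19.9 kcal/mol for the difluoromethyl member and of 18.0 kcal/mol for the 2-methoxyphenyl member: the two lie 1.9 kcal/mol apart, and the 2-methoxyphenyl member has the lower barrier.

The difluoromethyl member's barrier stands at 14.5 kcal/mol and the 2-methoxyphenyl member's at 11.8 kcal/mol at B3LYP-D3(BJ)/def2-SVP, a gap of 2.7 kcal/mol with the 2-methoxyphenyl member as the lower.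

Between B3LYP/def2-SVP and B3LYP-D3(BJ)/def2-SVP the two barriers move by -5.4 kcal/mol (the difluoromethyl member) and -6.2 kcal/mol (the 2-methoxyphenyl member); the 2-methoxyphenyl member's barrier less the difluoromethyl member's makes a gap of -1.9 kcal/mol before the change and of -2.7 kcal/mol after, a move of 0.8 kcal/mol.

Among 461 counted pairs that 357 reactions of the class form, a barrier's move has a median size of 5.6 kcal/mol, a gap's move one of 0.7 kcal/mol, and eight of ten gaps move by no more than 1.4 kcal/mol; 356 of the pairs have a gap that is called at B3LYP/def2-SVP: at B3LYP-D3(BJ)/def2-SVP the order is kept in 318 of these, turned round in 1 and too close to call in 37; the count holds this pair too.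

Where a further pair of the class comes in, the gap at B3LYP/def2-SVP carries over to B3LYP-D3(BJ)/def2-SVP as it is, within 1.4 kcal/mol in eight cases of ten; against a gap's 0.7 kcal/mol, a barrier's own median move is 5.6 kcal/mol: twice as much or more; what is counted is how the change of level carries through a pair, not the error of either level.

This pair's gap moves by 0.8 kcal/mol, within the 1.4 kcal/mol that eight of ten keep; and the order stands: the lower barrier is the 2-methoxyphenyl member's at B3LYP/def2-SVP and at B3LYP-D3(BJ)/def2-SVP.

How often such an estimate holds was counted on some computed cases of the class; for further cases it may hold less often.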